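Which bonds change when this alcohol meets this carbonyl oxide, and what does each reacting atom carry on the product side?

Take the drawing: `[CH2:5]=[O+:8][O-:9].CC(C)[OH:4]>>CC(C)[O:4][CH2:5][O:8][OH:9]`. The step drawn here, read from left to right, is an addition of the O-H bond of a single water or alcohol molecule across a carbonyl oxide, computed in the gas phase.

On the left stands the carbonyl oxide `[CH2:5]=[O+:8][O-:9]`: C5 is a methylene end with two hydrogens, double-bonded to O8, which is drawn with a positive charge, and O9 at the end of the chain is drawn with a negative charge. Beside it stands the alcohol `CC(C)[OH:4]`, whose O4 carries H4 and is attached to a carbon bearing two methyl groups. On the right stands one molecule, `CC(C)[O:4][CH2:5][O:8][OH:9]`, a hydroperoxide with no formal charges. The new bond C5-O4 forms, and C5-O8 drops to a single bond. H4 passes from O4 to O9: the O4-H4 bond is lost and the O9-H4 bond is new.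

Both levels are run on one set of geometries, from B3LYP-D3(BJ)/def2-SVP; reaction energies are differences between the separate, relaxed molecules of the two sides; the energies are electronic, in the gas phase. At M06-2X/def2-TZVP this step's reaction energy is -57.0 kcal/mol; at ωB97M-V/def2-TZVP it is -55.2 kcal/mol: a shift of +1.8 kcal/mol. For this class (95 counted steps), the shift has a median of +1.6 kcal/mol, eight of ten from +0.5 kcal/mol to +2.2 kcal/mol; this step, one of those counted, lies inside that span. With a further step of this class in hand, add 1.6 kcal/mol to its reaction energy at M06-2X/def2-TZVP to estimate the one at ωB97M-V/def2-TZVP; the margin is 1.1 kcal/mol, as far as that span reaches from the median; such a margin covers the move from one level to the other and says nothing of the error left at the second. This step by the rule: -57.0 kcal/mol plus 1.6 kcal/mol comes to -55.4 kcal/mol, where ωB97M-V/def2-TZVP gives -55.2 kcal/mol, a gap of 0.2 kcal/mol, inside the margin.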